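`c1ccc([C:3]2=[N:9][C@@H:5](c3ccccn3)[CH2:2]2)cc1`

A phenyl group sits on C3 and a pyridyl group on C5 of `c1ccc([C:3]2=[N:9][C@@H:5](c3ccccn3)[CH2:2]2)cc1`, the pyridyl ring being joined through the carbon next to its own nitrogen. The molecule is built on a four-membered ring of three carbons and one nitrogen, and the phenyl-bearing carbon carries the ring's one double bond, drawn to the nitrogen. N9 bears no substituent and lies between the two substituted carbons. C5 carries one hydrogen beside its pyridyl group and is a stereocentre as drawn. C2 is a methylene group, bonded to both C3 and C5, with two hydrogens and no other group. The reaction opens the ring at a single bond: C2-C5 breaks. In the same step, C3-N9 drops to a single bond, N9-C5 rises to a double bond and C2-C3 rises to a double bond. In the open-chain product `c1ccc([C:3](/[N:9]=[CH:5]/c2ccccn2)=[CH2:2])cc1`, C2 is a terminal methylene end on the new double bond to C3, and the new double bond from C5 to N9 is drawn in the (E) form, with the stereocentre at C5 gone.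

A card (a summary in numbers, counted over reactions of one class) of this reaction's class rests on 32 reactions that we have computed ourselves; each is, as drawn, a four-electron ring opening of a 1-azetine; they all start from a 1-azetine with a methoxy, phenyl or trifluoromethyl group at position 2 and an aryl or hetaryl group at position 4; where a reaction has more than one path, the card counts the one that forms the new carbon-nitrogen double bond in the (E) form. The setting: electronic energy, ωB97M-V/def2-TZVP//B3LYP-D3(BJ)/def2-SVP, the gas phase; a barrier is measured from the minimum at the reactant end of the path. From 30.4 kcal/mol to 34.4 kcal/mol run the middle eight tenths of the card's barriers; the median of all is 31.5 kcal/mol. The card checks itself: one member is left out and estimated by the median of the rest, and so each in turn; the mean miss is 1.6 kcal/mol, and for 69% of the members the estimate comes within two kcal/mol. Left out in its turn, this reaction is given 31.4 kcal/mol. For this reaction the calculation gives a barrier of 32.7 kcal/mol. This reaction's barrier falls inside the span of eight of ten of the card's barriers. The estimate came out 1.3 kcal/mol too low, a miss about as large as the card's mean error of 1.6 kcal/mol. At the saddle point, C2-C5 spans 2.09 Å to 2.16 Å over the card's middle eight tenths, is estimated at 2.10 Å and calculated at 2.10 Å.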